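`O=[C:7]([CH:5]=[N+:1]=[N-:9])[CH2:2]c1ccco1`

Student: I have seen several numbers quoted for the barrier of this one step, so which one is "the barrier"?

Tutor: Let us begin with the bonds. C5-N1 breaks, C2-C7 breaks, and C2-C5 forms. C7-C5 rises to a double bond, and N1-N9 becomes the triple bond of `[N:9]#[N:1]`. Now look at the reactant, `[N-:9]=[N+:1]=[CH:5][C:7](=O)[CH2:2]c1ccco1`. Its chain runs from the furan ring through C2 to the carbonyl carbon C7 and on to C5, which carries N1 and N9. The group on C2, the furan ring, therefore ends up attached through C2 to C5, and the product beside the nitrogen is `O=C=CCc1ccco1`.

That is the change in bonds, and three questions remain open. How high does the saddle point of this step stand? Counted in which kind of energy, and from which zero? And how far does the number move when the same structures are evaluated at another level of theory?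

We need a convention before any energy can mean anything, and here it is: unless something else is named, an energy here is an electronic energy at ωB97M-V/def2-TZVP on geometries from B3LYP-D3(BJ)/def2-SVP in the gas phase, and a barrier is counted from the reactant at its lowest located minimum. On that footing, the saddle point of this step has a barrier in electronic energy above the reactant at its lowest located minimum at ωB97M-V/def2-TZVP//B3LYP-D3(BJ)/def2-SVP in the gas phase that comes to 35.9 kcal/mol.

Now hold the structures fixed, and let only the method that evaluates their energy change. Set side by side, the barrier in electronic energy above the reactant at its lowest located minimum in the gas phase, always with the saddle point and the minima on both sides as optimised at B3LYP-D3(BJ)/def2-SVP, comes to 43.9 kcal/mol at B3LYP-D3(BJ)/def2-SVP, 38.9 kcal/mol at M06-2X/6-311+G(d,p), 39.5 kcal/mol at M06-2X/def2-TZVP, 46.3 kcal/mol at ωB97X-D/def2-SVP and 35.9 kcal/mol at ωB97M-V/def2-TZVP. Each of these numbers belongs to one and the same saddle point.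

The level that produced the geometries serves as the reference for the shifts, so let us take them one at a time. For the first comparison, in electronic energy in the gas phase, the change from B3LYP-D3(BJ)/def2-SVP to M06-2X/6-311+G(d,p)//B3LYP-D3(BJ)/def2-SVP lowers the barrier, counted from the reactant at its lowest located minimum, by 5.0 kcal/mol. The second comparison uses the other basis set with the same functional: in electronic energy in the gas phase, the change from B3LYP-D3(BJ)/def2-SVP to M06-2X/def2-TZVP//B3LYP-D3(BJ)/def2-SVP lowers the barrier, counted from the reactant at its lowest located minimum, by 4.4 kcal/mol. The third comparison keeps the basis set of the geometry's own level: in electronic energy in the gas phase, the change from B3LYP-D3(BJ)/def2-SVP to ωB97X-D/def2-SVP//B3LYP-D3(BJ)/def2-SVP raises the barrier, counted from the reactant at its lowest located minimum, by 2.4 kcal/mol.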